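Read as drawn, the two reactants of this case each carry methyl groups next to the reacting atoms. In `C/[CH:6]=[N+:5](/C)[O-:9]` the carbon C6 bears one methyl group and one hydrogen, the nitrogen N5 bears a methyl group and a formal positive charge, and the oxygen O9 is terminal with a formal negative charge. In `C[C:3]#[CH:4]` the triple bond joins C3, which holds a methyl group, to C4, which holds only a hydrogen. The three-atom unit C6, N5, O9 and the two alkyne carbons close a ring of five atoms, and the unsymmetrical alkyne can enter that ring in two orientations.

On the substituted carbon at carbon path, `C/[CH:6]=[N+:5](/C)[O-:9].C[C:3]#[CH:4]>>C[C@H:6]1[N:5](C)[O:9][CH:4]=[C:3]1C`, C6-C3 forms and O9-C4 forms, giving `CC1=CON(C)[C@@H]1C`. On the substituted carbon at oxygen path, `C/[CH:6]=[N+:5](/C)[O-:9].C[C:3]#[CH:4]>>C[C@H:6]1[N:5](C)[O:9][C:3](C)=[CH:4]1`, C6-C4 forms and O9-C3 forms, giving `C[C:3]1=[CH:4][C@@H:6](C)[N:5](C)[O:9]1`. In either product the alkyne unit is drawn as a ring double bond and C6-N5 drops to a single bond. Three questions are open. How far have the new bonds come at each transition state? How is charge spread over the reacting atoms there? How high is each barrier from the common starting point?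

For the first two questions a convention is needed: by bond order is meant the Wiberg bond order in the IAO basis, by charge the IAO charge, at B3LYP-D3(BJ)/def2-SVP. On the position along the reaction coordinate, the transition state is early in both paths. At this level of theory C6-C3 stands at 34% of its change in bond order at the substituted carbon at carbon transition state, while O9-C4 stands at 30% of its change in bond order; the calculation's own reading is that at the substituted carbon at carbon transition state, C6-C3 and O9-C4 are about equally far along. For the other orientation the calculation gives that C6-C4 stands at 34% of its change in bond order at the substituted carbon at oxygen transition state and that O9-C3 stands at 27% of its change in bond order.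

Next the charges. For the carbon end of the three-atom unit the calculation finds that the charge on C6 at the substituted carbon at carbon transition state, -0.03 e, and that at the substituted carbon at oxygen transition state, -0.02 e, are about the same. For the oxygen end it finds that the charge on O9 at the substituted carbon at carbon transition state, -0.43 e, is more positive than that at the substituted carbon at oxygen transition state, -0.46 e. The alkyne carbons carry, at this level, -0.09 e on C3 at the substituted carbon at carbon transition state and -0.17 e on C4. In the other orientation the calculation assigns them -0.29 e on C4 at the substituted carbon at oxygen transition state and 0.03 e on C3.

The energies come with a convention as well: the level is M06-2X/def2-TZVP//B3LYP-D3(BJ)/def2-SVP in the gas phase and the energies are given in electronic energy, unless something else is named; a barrier is counted from the separated molecules. The model then gives that going from the substituted carbon at carbon path to the substituted carbon at oxygen path lowers the barrier by 2.7 kcal/mol, from 18.8 kcal/mol to 16.1 kcal/mol. By this model's account, the substituted carbon at oxygen path is favoured over the substituted carbon at carbon path, of the paths computed. At the level of the geometries the calculation gives that the barrier at B3LYP-D3(BJ)/def2-SVP on the substituted carbon at carbon path, 12.6 kcal/mol, is higher than that on the substituted carbon at oxygen path, 9.9 kcal/mol. For the two ring products, the calculation has it that the reaction energy in electronic energy between the separate, relaxed molecules of the two sides at M06-2X/def2-TZVP//B3LYP-D3(BJ)/def2-SVP in the gas phase on the substituted carbon at carbon path, -43.3 kcal/mol, is higher than that on the substituted carbon at oxygen path, -46.7 kcal/mol.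

Which of the quantities above comes with the lower barrier in this pair?

In this pair the lower barrier at M06-2X/def2-TZVP goes with the more negative charge on O9 at the transition state.

In this pair the lower barrier goes with the lower reaction energy between the separate, relaxed molecules of the two sides.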